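`CC(=O)[N-:4][N+:2](C)=[CH2:8].Br[C:7]#[CH:9]>>CC(=O)[N:4]1[N:2](C)[CH2:8][CH:9]=[C:7]1Br` is the bromo member and `CC(=O)[N-:4][N+:2](C)=[CH2:8].C[C:7]#[CH:9]>>CC(=O)[N:4]1[N:2](C)[CH2:8][CH:9]=[C:7]1C` is the methyl member. The two reactions drawn here belong to one class: read from left to right, each is a 1,3-dipolar cycloaddition of an azomethine imine to an alkyne.

Same azomethine imine in both: N4 carries the formal negative charge and an acetyl group, N2 carries the formal positive charge and a methyl group, N4 is bonded to N2, and N2 is double-bonded to the methylene carbon C8. The partner in each reaction is a terminal alkyne, with C7 triple-bonded to C9 and a hydrogen on C9. In both reactions two bonds form: C8-C9 and N4-C7. No bond breaks as drawn. C8-N2 drops to a single bond and C9-C7 drops to a double bond, and the formal charges on N2 and N4 are gone in the products. The one change between the members is the group on C7: a bromine atom in the bromo member, a methyl group in the methyl member. Note to self: this group sits directly on a reacting atom, C7, one end of the new bond N4-C7. Each product is a neutral five-membered ring of N4, N2, C8, C9 and C7, with a double bond between C9 and C7. The group on C7 ends up on the ring carbon bonded to N4, and the acetyl group and the methyl group stay on N4 and N2.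

A barrier means, for both members, the height above the separated molecules; gaps of 1.0 kcal/mol or less are left uncalled; every barrier below is an electronic energy at B3LYP-D3(BJ)/def2-SVP; each structure is the one optimised in the gas phase, with the solvent model added by a single-point calculation. In the gas phase the calculation gives 8.1 kcal/mol for the bromo member and 8.8 kcal/mol for the methyl member: 0.7 kcal/mol apart, and so too close to call. The barriers in a conductor-like polarizable continuum model of acetonitrile are 9.9 kcal/mol for the bromo member and 11.0 kcal/mol for the methyl member: the two lie 1.1 kcal/mol apart, and the bromo member has the lower barrier. The change from the gas phase to the conductor-like model of acetonitrile moves the bromo member's barrier by +1.8 kcal/mol and the methyl member's by +2.2 kcal/mol; the gap, the methyl member's barrier less the bromo member's, goes from +0.7 kcal/mol to +1.1 kcal/mol: a move of 0.4 kcal/mol. Taking the counted pairs of the class together, 57 pairs of 70 reactions, the median size of a barrier's move is 2.3 kcal/mol, that of a gap's move 0.5 kcal/mol; 0.9 kcal/mol or less is the move of eight gaps in ten; where the gap is called in the gas phase, in 42 pairs, the order holds in the conductor-like model of acetonitrile in 36, turns in none and is too close to call in 6; this pair is among those counted. Turning to a further pair of the class, the gap in the conductor-like model of acetonitrile is estimated as the gap in the gas phase, plus or minus 0.9 kcal/mol in eight cases of ten; a barrier by itself moves by 2.3 kcal/mol in the median, at least twice as far as a gap (0.5 kcal/mol); none of these numbers says how accurate the continuum model is. This pair's gap moves by 0.4 kcal/mol, within the allowance of 0.9 kcal/mol; in the gas phase the two are too close to call; in the conductor-like model of acetonitrile the bromo member has the lower barrier.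

How often such an estimate holds was counted on some computed cases of the class; for further cases it may hold less often.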